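The drawn step is `O=S(=O)(c1ccc(cc1)C)n1cc(CN([CH2:8]c2cccc(F)c2F)S(C)(=O)=O)c2c1cccc2.c12ccccc1C([N:3](C2=O)[O:2])=O>>c1(c(F)cccc1[CH:8]N(Cc1c2c(cccc2)n(c1)S(=O)(c1ccc(C)cc1)=O)S(=O)(C)=O)F.[N:3]1(C(=O)c2ccccc2C1=O)[OH:2]`. In the substrate, C8 is a methylene carbon bearing H8. It is joined to a difluorophenyl ring and to a sulfonamide nitrogen, and that nitrogen also carries a methanesulfonyl group and a methylene link to an indole ring. In the phthalimide oxyl, O2 is bonded to N3 of the imide ring and bears the radical. Between the two sides the C8-H8 bond breaks and the H8-O2 bond forms, which leaves C8 as a carbon radical and O2 with H8 attached. The reaction is a hydrogen atom transfer to the phthalimide N-oxyl radical.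

The forecaster was given the drawings, the changing bonds, the method and the questions, and no number. The forecaster pictured O2 as an electrophilic oxygen radical taking H8 from a benzylic carbon alpha to the sulfonamide nitrogen. The forecaster expected the radical at C8 to draw help from the difluorophenyl ring and some donation from the nitrogen lone pair. It thought that the methanesulfonyl group would tie up that lone pair. The C8-H8 bond should then have the strength of a usual benzylic bond, close to that of the new H8-O2 bond. The forecaster argued that charge flowing from C8 toward O2 should help the transition state. It reasoned that the two ring fluorines and the sulfonyl group would reduce this help. The barrier should therefore sit a little above that of a simple electron-rich benzylic amine. The forecaster judged that the lost zero-point energy of the stretch would lower the free barrier; it thought that the tighter arrangement would raise it by about as much. The forecaster pictured a transition state with H8 shared about equally between C8 and O2. It assumed a carbon-hydrogen bond to be intrinsically longer than an oxygen-hydrogen bond, so C8-H8 should be the longer of the two there.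

As for the energies, the measure is gas-phase free energy (298 K and 1 atm, low modes after Grimme), from the partners' complex. Coordinates and energies were computed with a neural network potential named OrbMol v2. The potential was built to copy ωB97M-V with def2-TZVPD. A small network trained on related steps at the potential's target DFT level corrected the electronic energies. This step has a 20.4 kcal/mol barrier. The blind forecast of 13.0 kcal/mol for the barrier lay 7.4 kcal/mol too low. One conformer and arrangement of the partners was followed, and a lower one may exist.

The geometries come next. The oxyl fragment shows N3-O2 at 1.25 Å at the path's reactant end, an N3-O2 distance of 1.33 Å at the transition state and an N3-O2 distance of 1.36 Å at the product end. Turning to the bond that breaks, the substrate has C8-H8 of length 1.09 Å in the path's first minimum, and the saddle point has C8-H8 measuring 1.32 Å at the saddle point. The forecast of 1.30 Å for C8-H8 turned out 0.02 Å too short. On the oxygen side of the hydrogen, the optimised product has H8-O2 measuring 0.98 Å at the end of the path, and the saddle point has H8-O2 at 1.26 Å at the saddle. The forecast of 1.20 Å for H8-O2 lay 0.06 Å too short. The thermal terms stem from the uncorrected potential.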